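`CC[N:6]=[N+:4]=[N-:8].C1COC(C[C:7]#[CH:1])O1`

A ring of five atoms, N6, N4, N8, C7 and C1, is where the bonds change at the saddle point of `CC[N:6]=[N+:4]=[N-:8].C1COC(C[C:7]#[CH:1])O1>>CC[n:6]1[n:4][n:8][c:7](CC2OCCO2)[cH:1]1`. As drawn, from left to right, this step is a 1,3-dipolar cycloaddition of an azide to an alkyne. The left-hand partner is a chain of three nitrogen atoms: N6 carries the ethyl group, N4 stands in the middle with a formal positive charge, and N8 is the end atom with a formal negative charge. In the other partner, C1 and C7 are the two carbons of the triple bond. C1 bears a hydrogen, and C7 bears a methylene group that links it to a ring of three carbon and two oxygen atoms. Two bonds form, N6-C1 and N8-C7. In the drawn product, the ethyl group is still on N6, the side chain is still on C7, and C1 keeps its hydrogen.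

The saddle point and the minima on both sides were optimised at B3LYP-D3(BJ)/def2-SVP in the gas phase. Every other level here is a single point on those structures. How high is the barrier to this ring closure, how much energy does the step release, and how far do these numbers differ from level to level?

To start, read every energy as electronic energy at B3LYP-D3(BJ)/def2-SVP in the gas phase unless the sentence names something else, and every barrier as measured from the separated molecules. The step has to pass a barrier of 14.7 kcal/mol at B3LYP-D3(BJ)/def2-SVP in the gas phase, in electronic energy, above the separated molecules. Its overall balance is a reaction energy of -76.8 kcal/mol at B3LYP-D3(BJ)/def2-SVP in the gas phase, in electronic energy, between the separate, relaxed molecules of the two sides.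

The first single point keeps the functional of the geometry's level and changes the basis set: B3LYP-D3(BJ)/def2-TZVP. For the saddle point, this calculation has a barrier of 18.2 kcal/mol at B3LYP-D3(BJ)/def2-TZVP//B3LYP-D3(BJ)/def2-SVP in the gas phase, in electronic energy, above the separated molecules. Its balance for the step is a reaction energy of -68.5 kcal/mol at B3LYP-D3(BJ)/def2-TZVP//B3LYP-D3(BJ)/def2-SVP in the gas phase, in electronic energy, between the separate, relaxed molecules of the two sides. In electronic energy in the gas phase, the change from B3LYP-D3(BJ)/def2-SVP to B3LYP-D3(BJ)/def2-TZVP//B3LYP-D3(BJ)/def2-SVP raises the barrier, counted from the separated molecules, by 3.5 kcal/mol.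

The second single point uses B3LYP/6-31G(d). Here the step has a barrier of 18.3 kcal/mol at B3LYP/6-31G(d)//B3LYP-D3(BJ)/def2-SVP in the gas phase, in electronic energy, above the separated molecules. The balance comes to a reaction energy of -72.8 kcal/mol at B3LYP/6-31G(d)//B3LYP-D3(BJ)/def2-SVP in the gas phase, in electronic energy, between the separate, relaxed molecules of the two sides. In electronic energy in the gas phase, the change from B3LYP-D3(BJ)/def2-SVP to B3LYP/6-31G(d)//B3LYP-D3(BJ)/def2-SVP raises the barrier, counted from the separated molecules, by 3.6 kcal/mol.

The third single point keeps the basis set of the geometry's level and changes the functional: ωB97X-D/def2-SVP. The calculation now arrives at a barrier of 18.6 kcal/mol at ωB97X-D/def2-SVP//B3LYP-D3(BJ)/def2-SVP in the gas phase, in electronic energy, above the separated molecules. For the whole step it has a reaction energy of -83.7 kcal/mol at ωB97X-D/def2-SVP//B3LYP-D3(BJ)/def2-SVP in the gas phase, in electronic energy, between the separate, relaxed molecules of the two sides. In electronic energy in the gas phase, the change from B3LYP-D3(BJ)/def2-SVP to ωB97X-D/def2-SVP//B3LYP-D3(BJ)/def2-SVP raises the barrier, counted from the separated molecules, by 3.9 kcal/mol.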